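`C#C[CH2:3][O:9][NH:4]CC`

C3-N4 has to form and C3-O9 has to break in this reaction: `C#C[CH2:3][O:9][NH:4]CC>>C#C[CH2:3][N@@H+:4](CC)[O-:9]`. This step is classed by the bonds that change in it: a carbon-nitrogen bond forms and a carbon-oxygen bond breaks; the other members are steps that start from one molecule, taken from two public data sets and computed anew, that share this pattern. In the steps of one class the same bonds change and the same ones share an atom; the members have at most 10 non-hydrogen atoms.

What do you have in the reactant? Read the chain from the alkyne end. A terminal alkyne stands at one end of the molecule, and its inner carbon is joined to the methylene carbon C3. C3 is bonded to O9, O9 is bonded to N4, and N4 carries one hydrogen and an ethyl group. You have an open chain here, neutral as drawn, with no formal charge on any atom.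

Which atoms take part in the change? Look at three of them: C3, O9 and N4. The two bonds of the step share C3, and in the reactant both C3 and N4 are bonded to O9. What happens at C3? C3-O9 breaks and C3-N4 forms, and the methylene carbon keeps its alkyne.

And what is new in the product? N4 now bears four groups, namely C3, O9, the ethyl group and its hydrogen, and it carries a formal positive charge. O9 is bonded to N4 alone and carries a formal negative charge.

The two barriers are taken from the minimum at the reactant end of the path; one level serves throughout, B3LYP-D3(BJ)/def2-SVP, for geometries and harmonic frequencies too; free energies are for an ideal gas at 1 atm, 298.15 K; in this class one molecule passes through the saddle point. The Gibbs free energy of activation is the electronic barrier plus the changes in zero-point energy and thermal enthalpy, plus the entropy term, which is minus the temperature times the change in entropy. In free energy the barrier of this step reads 73.6 kcal/mol, in electronic energy 75.1 kcal/mol: they differ by the correction, -1.5 kcal/mol. In the 111 steps counted for this class the median correction is -1.6 kcal/mol, four in five from -2.4 kcal/mol to -0.5 kcal/mol; this step's correction lies inside that range. With only the electronic barrier of a further step in hand: take off 1.6 kcal/mol, keep 1.1 kcal/mol as margin; at least four of five counted steps lay inside. Here: 75.1 kcal/mol less 1.6 kcal/mol leaves 73.5 kcal/mol, against 73.6 kcal/mol computed: 0.1 kcal/mol apart, inside the margin.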